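The ring of `CCC[C:1]1=[CH:3][C@@H:6](C)[O:2][C:5](=O)[CH2:7]1` has six atoms: C1, C3, C6, O2, C5 and C7. C1 carries a propyl group and is joined by a double bond to C3, which carries one hydrogen. C6 stands next to C3 and is a stereocentre bearing a methyl group and the ring oxygen O2. O2 is bonded to the carbonyl carbon C5, and the methylene carbon C7 links C5 back to C1.

The molecule can lose carbon dioxide along two paths that share one set of bond changes. Both paths break C7-C5 and C6-O2. C7-C1 and C3-C6 rise to double bonds, C1-C3 drops to a single bond, and O2-C5 rises to a double bond. The carbon dioxide carries away C5, O2 and the carbonyl oxygen on C5. The four atoms C7, C1, C3 and C6 stay in one chain and become the diene. The paths therefore differ in stereochemistry alone, by the alkene that each one forms. The Z-alkene path runs `CCC[C:1]1=[CH:3][C@@H:6](C)[O:2][C:5](=O)[CH2:7]1>>CCC[C:1](/[CH:3]=[CH:6]\C)=[CH2:7].O=[C:5]=[O:2]`. The E-alkene path runs `CCC[C:1]1=[CH:3][C@@H:6](C)[O:2][C:5](=O)[CH2:7]1>>CCC[C:1](/[CH:3]=[CH:6]/C)=[CH2:7].O=[C:5]=[O:2]`. The double bond at C3-C6 carries C1 and the methyl group on one side in `C=C(/C=C\C)CCC` and on opposite sides in `C=C(/C=C/C)CCC`.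

The forecaster pictured two positions for the methyl on C6 at the transition structure. An outward methyl should lead to the E-alkene, and an inward methyl should lead to the Z-alkene. The forecaster reasoned that the inward methyl would press on the hydrogens of C7 and, mistakenly, on the propyl group at C1, which points away from that methyl in a cyclic transition structure. The forecaster mistakenly thought that the methyl and the hydrogen on C3 would also approach one another on that path, where in fact they end up on opposite sides of the C3-C6 double bond. The forecaster argued that this penalty would fall on the Z-alkene path alone. The forecaster judged that the propyl group would sit well away from the methyl on the E-alkene path. The forecaster thought that the E-alkene diene would be relaxed, and that the cis methyl of the Z-alkene would push against the substituent on C1. The forecaster expected that the E-alkene path would have the lower barrier, and it guessed a figure for the gap.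

The level is ωB97M-V/def2-TZVP//B3LYP-D3(BJ)/def2-SVP in the gas phase and the energies are given in electronic energy, unless something else is named; a barrier is counted from the reactant at its lowest located minimum. On the order of the two barriers, the blind forecast that the E-alkene path would have the lower barrier holds: the barrier in electronic energy above the reactant at its lowest located minimum at ωB97M-V/def2-TZVP//B3LYP-D3(BJ)/def2-SVP in the gas phase on the Z-alkene path, 47.0 kcal/mol, is higher than that on the E-alkene path, 38.6 kcal/mol. The blind forecast of 3.0 kcal/mol for the gap by which the E-alkene path would lie below the other, both barriers taken in electronic energy above the reactant at its lowest located minimum at ωB97M-V/def2-TZVP//B3LYP-D3(BJ)/def2-SVP in the gas phase, came out 5.4 kcal/mol too small. In the calculation, the E-alkene path is favoured over the Z-alkene path, of the paths computed, and the barrier in electronic energy above the reactant at its lowest located minimum at ωB97M-V/def2-TZVP//B3LYP-D3(BJ)/def2-SVP in the gas phase of the Z-alkene path lies 8.4 kcal/mol above that of the E-alkene path.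

The two saddle points come next. By bond order is meant the Wiberg bond order in the IAO basis, by charge the IAO charge, at B3LYP-D3(BJ)/def2-SVP. How far have the two breaking bonds come at each saddle point? The transition state is central in both paths. Of the two breaking bonds, at the Z-alkene transition state, C6-O2 is further along than C7-C5, and C6-O2 is further along than C7-C5 at the E-alkene transition state. Across the pair, the two paths are about the same in the share of its change in bond order that C7-C5 has made, the share of its change in bond order that C6-O2 has made, the charge on C7, the charge on C6, the charge on O2 and the charge on C5, all at the transition state.

Past the saddle points lie the separated diene and carbon dioxide. The reaction energy in electronic energy between the separate, relaxed molecules of the two sides at ωB97M-V/def2-TZVP//B3LYP-D3(BJ)/def2-SVP in the gas phase on the E-alkene path, 4.4 kcal/mol, is lower than that on the Z-alkene path, 8.6 kcal/mol. The optimised structures carry a second pair of barriers, and the barrier in electronic energy above the reactant at its lowest located minimum at B3LYP-D3(BJ)/def2-SVP in the gas phase on the Z-alkene path, 40.9 kcal/mol, is higher than that on the E-alkene path, 33.2 kcal/mol.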